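`N#CC[N:2]=[N+:3]=[N-:8].C/[CH:1]=[CH:4]/C>>C[C@H:1]1[N:2](CC#N)[N:3]=[N:8][C@@H:4]1C`

`N#CC[N:2]=[N+:3]=[N-:8].C/[CH:1]=[CH:4]/C=O>>C[C@H:1]1[N:2](CC#N)[N:3]=[N:8][C@@H:4]1C=O`

Read from left to right, both reactions drawn here are of one class: each is a 1,3-dipolar cycloaddition of an azide to an alkene.

One group is swapped between these two drawings: the methyl member has a methyl group on C4, and the formyl member has a formyl group there. Nothing else is changed. The azide in both is cyanomethyl azide, a chain of three nitrogens, N2, N3 and N8, with N2 carrying a methylene that bears the cyano group. The alkene partner has its double bond between C1 and C4, and C1 carries a methyl group in both reactions. In the methyl member the alkene therefore has a methyl group at each end. In the formyl member it is an aldehyde, with the carbonyl carbon joined straight to the double bond. Two bonds form, N2-C1 and N8-C4, each joining an end nitrogen of the azide to an alkene carbon. C1-C4 drops to a single bond, and so does N2-N3. No atom leaves. The swapped group sits directly on C4, an atom that gains a new bond, and it stays outside the new ring. Each product is a five-membered ring of C1, N2, N3, N8 and C4, with N3 double-bonded to N8, the cyanomethyl group on N2 and a methyl group on C1. C4 keeps its methyl or formyl group.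

All barriers here are electronic energies from one level, B3LYP-D3(BJ)/def2-SVP; either member's barrier starts from the separated molecules; the geometries come from the gas phase for both media; at 1.0 kcal/mol or less a gap counts as too close to call.

In the gas phase the calculation gives 12.5 kcal/mol for the methyl member and 11.1 kcal/mol for the formyl member: the two lie 1.4 kcal/mol apart, and the formyl member has the lower barrier.

In a conductor-like polarizable continuum model of toluene one finds a barrier of 13.2 kcal/mol for the methyl member and of 12.4 kcal/mol for the formyl member; the gap, 0.8 kcal/mol, is too close to call.

From the gas phase to the conductor-like model of toluene the methyl member's barrier moves by +0.7 kcal/mol and the formyl member's by +1.3 kcal/mol; taken as the formyl member's barrier less the methyl member's, the gap is -1.4 kcal/mol in the gas phase and -0.8 kcal/mol in the conductor-like model of toluene, a move of 0.6 kcal/mol.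

With 490 pairs of 505 reactions of this class counted, by size, the median move is 0.8 kcal/mol for a barrier and 0.3 kcal/mol for a gap, and eight gaps of ten move by 0.6 kcal/mol or less; where the gap is called in the gas phase, in 278 pairs, the order holds in the conductor-like model of toluene in 253, turns in none and is too close to call in 25; this pair is one of those counted.

As for a further pair of this class, what the gap is in the gas phase serves as the estimate in the conductor-like model of toluene, and 0.6 kcal/mol is what eight of ten keep within; a single barrier is another matter: its median move, 0.8 kcal/mol, is at least twice the gap's, 0.3 kcal/mol; these numbers leave aside how near the continuum model comes to the truth.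

Here the gap moves by 0.6 kcal/mol and so lies within the 0.6 kcal/mol that eight of ten keep; and the order that is called in the gas phase cannot be called in the conductor-like model of toluene.

How often such an estimate holds was counted on some computed cases of the class; for further cases it may hold less often.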